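The first thought on seeing `CC[C:6](/[CH:1]=[N:5]/C[Si](C)(C)C)=[N+:8]=[N-:3]>>CC[c:6]1[cH:1][n:5](C[Si](C)(C)C)[n:3][n:8]1` goes to the imine nitrogen and to the terminal nitrogen of the diazo group. As drawn, from left to right, this step is a ring closure of an alpha-diazoimine to a 1,2,3-triazole. On the left stands an open chain. C6 bears the ethyl group and the diazo unit of N8 and N3, C1 joins C6 to the imine, and N5 carries the trimethylsilylmethyl group. The silicon atom is joined through a methylene to N5. The drawn product holds a five-membered ring of three nitrogens and two carbons. As drawn, N5-N3 is the bond that forms, and the formal charges on N8 and N3 are gone on the right.

The forecaster reasoned that the lone pair of N5 would reach toward N3. It reasoned that the pi electrons of the imine and the diazo unit would redistribute into the new ring. The chain was expected to rotate into the planar arrangement that the ring requires. The forecaster thought that the ethyl group and the trimethylsilylmethyl group would both release electrons. That release should make N5 a stronger nucleophile, and it should keep the diazo group polarized toward N3. The silyl group would sit one methylene away from N5. Neither group should hinder the closure. The forecaster argued that the product would gain a stabilised ring and lose a high-energy diazo unit. The step should therefore release a great deal of energy. A strongly energy-releasing bond formation between atoms already held close by the chain should give a transition state that resembles the reactant. The forecaster concluded that the transition state would be early. Its N5-N3 separation was expected to stay long, beyond a normal single bond. The ring should be only partly flattened at that point. The forecaster judged that the barrier would go mainly to conformational alignment and to the initial pyramidalization at the nitrogen centres.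

The calculation now takes over. The setting, unless another is named: electronic energy, ωB97M-V/def2-TZVP//B3LYP-D3(BJ)/def2-SVP, the gas phase, with a barrier measured from the minimum at the reactant end of the path. Between the two ends of the step the calculation gives a -30.6 kcal/mol reaction energy between the minima at the two ends of the path, in electronic energy at ωB97M-V/def2-TZVP//B3LYP-D3(BJ)/def2-SVP in the gas phase. At B3LYP-D3(BJ)/def2-SVP, in electronic energy, the SMD (solvation model based on density) continuum model of acetonitrile in place of the gas phase moves the barrier, counted from the reactant at its lowest located minimum, by 0.6 kcal/mol: the two values count as about the same. At B3LYP-D3(BJ)/def2-SVP, in electronic energy, the SMD (solvation model based on density) continuum model of toluene in place of the gas phase moves the barrier, counted from the reactant at its lowest located minimum, by 0.5 kcal/mol: the two values count as about the same.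

Next comes the height of the barrier at five levels of theory. The barrier in electronic energy above the minimum at the reactant end of the path in the gas phase, always with the saddle point and the minima on both sides as optimised at B3LYP-D3(BJ)/def2-SVP, comes to 7.0 kcal/mol at B3LYP-D3(BJ)/def2-SVP, 6.8 kcal/mol at B3LYP-D3(BJ)/6-31G(d), 10.0 kcal/mol at M06-2X/6-31G(d), 9.1 kcal/mol at ωB97X-D/6-311+G(d,p) and 9.0 kcal/mol at ωB97M-V/def2-TZVP. The blind forecast of 12.0 kcal/mol for the barrier in electronic energy above the minimum at the reactant end of the path at ωB97M-V/def2-TZVP//B3LYP-D3(BJ)/def2-SVP in the gas phase turned out 3.0 kcal/mol too high.

The geometry of the forming bond is the following question, and two structures frame it. They have N5-N3 at 1.34 Å at the product end of the path and N5-N3 at 2.30 Å at the transition state. On that distance, the forecast of 2.05 Å for N5-N3 turned out 0.25 Å too short.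

What remains is the look of the transition state, and a definition comes in here. By bond order is meant the Wiberg bond order in the IAO basis, by charge the IAO charge, at B3LYP-D3(BJ)/def2-SVP. The charges on the two reacting nitrogens can be read one atom at a time. The imine end of the new bond has N5 with a charge of -0.30 e at the reactant end of the path and N5 with a charge of -0.26 e at the transition state. The diazo end has N3 with a charge of -0.11 e at the reactant end of the path and N3 with a charge of -0.07 e at the transition state. Along the path the bonds change in one stage. At the saddle region the calculation places N5-N3 with a bond order of 0.30 at the transition state. The neighbouring bonds of the ring carry C1-C6 with a bond order of 1.17, N5-C1 with a bond order of 1.72 and N8-N3 with a bond order of 2.19. N5-N3 stands at 20% of its change in bond order. For the place of this structure on the path, the blind forecast that the transition state would be early holds: the transition state is early.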